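The bonds at stake in `Fc1c(F)c(F)c(C[C:2]#[CH:3])c(F)c1F.Cl[B:8](Cl)[Cl:4]>>Fc1c(F)c(F)c(C/[C:2](=[CH:3]/[B:8](Cl)Cl)[Cl:4])c(F)c1F` are C3-B8 and C2-Cl4, which form, and B8-Cl4, which breaks. The step drawn here, read from left to right, is a haloboration of an alkyne, boron and the halogen adding to one side over four centres.

Read the structures before any energy. B8 starts with three chlorine atoms, ends with two, and ends bound to C3, the terminal alkyne carbon that carries one hydrogen. Cl4 passes from B8 to C2, the inner alkyne carbon, which stays tied to the methylene group and through it to the pentafluorophenyl ring. C3-C2 is a triple bond on the left and a double bond on the right.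

What has to be known? Two molecules go in and one comes out, so a barrier needs a stated starting point. How high does the saddle point stand above the two separated molecules? And does that height stay put when the kind of energy changes?

Every height needs its terms: unless something else is named, barriers are counted from the separated molecules and given in electronic energy, in the gas phase, at ωB97M-V/def2-TZVP//B3LYP-D3(BJ)/def2-SVP. On that footing the calculation finds a barrier that comes to 13.5 kcal/mol above the separated molecules, in electronic energy at ωB97M-V/def2-TZVP//B3LYP-D3(BJ)/def2-SVP in the gas phase.

That is one number for one kind of energy, and a sceptic tests it one term at a time. What does zero-point energy do to it? The saddle point now stands at a barrier that comes to 13.8 kcal/mol above the separated molecules, in electronic energy with zero-point energy at ωB97M-V/def2-TZVP//B3LYP-D3(BJ)/def2-SVP in the gas phase. Going from electronic energy to electronic energy with zero-point energy at B3LYP-D3(BJ)/def2-SVP in the gas phase moves the barrier, counted from the separated molecules, by 0.3 kcal/mol: the two values count as about the same.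

Enthalpy is the next kind to ask about. Here the climb comes out as a barrier that comes to 13.4 kcal/mol above the separated molecules, in enthalpy at ωB97M-V/def2-TZVP//B3LYP-D3(BJ)/def2-SVP in the gas phase. Going from electronic energy to enthalpy at B3LYP-D3(BJ)/def2-SVP in the gas phase moves the barrier, counted from the separated molecules, by 0.1 kcal/mol: the two values count as about the same.

And free energy, with its standard state given as a pressure? The calculation places the saddle point at a barrier that comes to 25.9 kcal/mol above the separated molecules, in free energy (harmonic, 1 atm) at ωB97M-V/def2-TZVP//B3LYP-D3(BJ)/def2-SVP in the gas phase. Going from electronic energy to free energy (harmonic, 1 atm) at B3LYP-D3(BJ)/def2-SVP in the gas phase raises the barrier, counted from the separated molecules, by 12.4 kcal/mol.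

What does the treatment of the low modes do to that figure? The same saddle point now has a barrier that comes to 27.1 kcal/mol above the separated molecules, in free energy (low modes after Grimme, 1 atm) at ωB97M-V/def2-TZVP//B3LYP-D3(BJ)/def2-SVP in the gas phase. Going from electronic energy to free energy (low modes after Grimme, 1 atm) at B3LYP-D3(BJ)/def2-SVP in the gas phase raises the barrier, counted from the separated molecules, by 13.6 kcal/mol.

One term remains open, and it needs a definition. A standard state for dissolved species fixes the concentration at which each species is taken to stand when its free energy is quoted. What happens on the molar scale? The harmonic treatment yields a barrier that comes to 24.0 kcal/mol above the separated molecules, in free energy (harmonic, 1 M) at ωB97M-V/def2-TZVP//B3LYP-D3(BJ)/def2-SVP in the gas phase. Going from electronic energy to free energy (harmonic, 1 M) at B3LYP-D3(BJ)/def2-SVP in the gas phase raises the barrier, counted from the separated molecules, by 10.5 kcal/mol.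

Does the Grimme treatment of the low modes still matter on that scale? Its figure is a barrier that comes to 25.2 kcal/mol above the separated molecules, in free energy (low modes after Grimme, 1 M) at ωB97M-V/def2-TZVP//B3LYP-D3(BJ)/def2-SVP in the gas phase. Going from electronic energy to free energy (low modes after Grimme, 1 M) at B3LYP-D3(BJ)/def2-SVP in the gas phase raises the barrier, counted from the separated molecules, by 11.7 kcal/mol.

Where does the step lead? The path has a -16.0 kcal/mol reaction energy between the minima at the two ends of the path, in electronic energy at B3LYP-D3(BJ)/def2-SVP in the gas phase. The step has a -14.7 kcal/mol reaction energy between the minima at the two ends of the path, in electronic energy at ωB97M-V/def2-TZVP//B3LYP-D3(BJ)/def2-SVP in the gas phase.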